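Notes to self on the cycloaddition `CC(=O)[C:4]#[N+:2][O-:1].COB(OC)[CH:7]=[CH2:8]>>COB(OC)[C@H:7]1[O:1][N:2]=[C:4](C(C)=O)[CH2:8]1`, forecast against calculation.

Seeing the two structures, the forecaster thought of a ring closure in which both new bonds would be made in one go. Reading the drawing: C4-C8 forms and O1-C7 forms, which closes a ring of five atoms in the product, with the acetyl group on C4 and the boronic ester group on C7. Nothing on the list of changing bonds is marked as breaking.

On the two lengths, the forecaster reasoned that the acetyl group would pull electron density out of its partner and make C4 the electrophilic end. It expected C4 to reach for C8, which it judged to be the open and more nucleophilic end of the alkene, though that polarity is probably mistaken, as boron is a π acceptor that tends to make C8 the electrophilic end. The forecaster thought that O1 would be left with C7, the carbon that carries boron, and mistakenly supposed that the empty orbital on boron, which in fact steadies a neighbouring excess of electrons, could steady any electron deficiency growing there. From this it expected the carbon-carbon contact to be the tighter of the two at the saddle point and the carbon-oxygen contact to be the longer one.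

On the barrier, the forecaster argued that the acetyl group and the boron would not make a strongly matched pair. It expected a height in the usual range for additions of this family, counted from the complex of the two molecules.

On the position, the forecaster reasoned that a strongly energy-releasing step with both new bonds still long should have an early transition state.

Now the calculation. For naming, partner A is `CC(=O)[C:4]#[N+:2][O-:1]`, which bears O1, N2 and C4, and partner B is `[CH2:8]=[CH:7]B(OC)OC`, which bears C7 and C8. As to the course of the path, the path has a single stage, and the reacting atoms form a ring of five atoms at the saddle point, which carries a single imaginary frequency of 348i cm-1.

Geometry comes next. The optimised saddle point has C4-C8 measuring 2.19 Å at the transition state. For this carbon-carbon contact, the forecast of 2.20 Å for C4-C8 is 0.01 Å longer than the calculated value and counts as a hit. For reference I note C4-C8 measuring 1.51 Å at the product end of the path. The other contact is found as O1-C7 measuring 2.47 Å at the transition state. The forecast of 2.45 Å for O1-C7 is 0.02 Å shorter than the calculated value and counts as a hit. The ring in the product ends with O1-C7 measuring 1.48 Å at the product end of the path.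

Next question: what does the motion across the saddle point consist of? In the calculation, of the stretching of the two forming bonds in the imaginary mode, C4-C8 makes up 72%, and of the stretching of the two forming bonds in the imaginary mode, O1-C7 makes up 28%.

Then energies. A convention to keep in mind when I reread this: energies are given in electronic energy with zero-point energy at ωB97M-V/def2-TZVP//B3LYP-D3(BJ)/def2-SVP in the gas phase, unless something else is named, and a barrier is counted from the complex of the two partners. Splitting the climb into its parts is worth writing down, and here the 15.5 kcal/mol of electronic energy to distort partner A, the 2.9 kcal/mol of electronic energy to distort partner B and the electronic interaction energy of -15.5 kcal/mol between them add up to the barrier of 2.9 kcal/mol in electronic energy above the separated molecules at B3LYP-D3(BJ)/def2-SVP in the gas phase. Between the two costs of bending, the electronic distortion energy of partner A at B3LYP-D3(BJ)/def2-SVP in the gas phase, 15.5 kcal/mol, is larger than that of partner B, 2.9 kcal/mol. For the whole step the computed result is a reaction energy of -35.5 kcal/mol in electronic energy with zero-point energy between the minima at the two ends of the path at ωB97M-V/def2-TZVP//B3LYP-D3(BJ)/def2-SVP in the gas phase. The climb itself comes out as a barrier in electronic energy with zero-point energy above the complex of the two partners at ωB97M-V/def2-TZVP//B3LYP-D3(BJ)/def2-SVP in the gas phase that comes to 16.1 kcal/mol. On that height, the blind forecast of 12.0 kcal/mol for the barrier in electronic energy with zero-point energy above the complex of the two partners at ωB97M-V/def2-TZVP//B3LYP-D3(BJ)/def2-SVP in the gas phase lies 4.1 kcal/mol under the calculated value.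

Last, how far has the bonding come at the saddle point? A note on definitions: the charges are IAO charges and the bond orders are of Wiberg's kind, in the IAO basis, at B3LYP-D3(BJ)/def2-SVP. For the two new bonds, C4-C8 stands at 30% of its change in bond order at the transition state, and O1-C7 stands at 18% of its change in bond order. In plain bond orders, the bond order of O1-C7 at the transition state, 0.16, is smaller than that of C4-C8, 0.30. The three bonds that give up bond order show a bond order of 2.05 for C4-N2 at the transition state, a bond order of 1.65 for C8-C7 and a bond order of 1.46 for N2-O1. One figure for the evenness of all this is a synchronicity of 0.75 at the transition state. Charge shifted between the molecules is read from a net charge of -0.02 e on partner A at the transition state and a net charge of 0.02 e on partner B at the transition state. Averaging over the new bonds, on average the two forming bonds stand at 24% of their change in bond order at the transition state. Regarding where the saddle point sits on the path, the blind forecast that the transition state would be early holds: the transition state is early.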